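In `CCOC(=O)/[CH:6]=[CH:4]\[CH:1]=[CH:2]/[CH:8]=[C:9]=O>>CCOC(=O)[C@H:6]1[CH:4]=[CH:1][CH:2]=[CH:8][C:9]1=O`, the ethyl ester group sits on C6 at one end of the conjugated chain, and C9 at the other end is the central carbon of the ketene, with its oxygen doubly bonded to it. As drawn, from left to right, this step is a six-electron ring closure of a dienylketene to a cyclohexa-2,4-dienone. On the left stands one open-chain molecule with three carbon-carbon double bonds in a row, the ketene's own among them, and the double bonds C4-C6 and C1-C2 are both drawn cis. C6 carries one hydrogen, and C9 carries none. On the right stands one molecule again, a six-membered carbon ring holding a ketone and two ring double bonds. One new bond appears, C9-C6, which closes the ring by joining the ketene carbon to the carbon that bears the ester group. No link between two atoms is gone from the drawing; what is lost is three double bonds. C4-C6 drops to a single bond, C2-C1 drops to a single bond, and C9-C8 drops to a single bond. C1-C4 rises to a double bond, and C8-C2 rises to a double bond. C9 becomes the ketone carbon, and C6 becomes a stereocentre, drawn in one configuration. Throughout this class one molecule becomes another; for both reaction energies the reactant side's energy is taken off the product side's: a difference between the reactant and the product, each at its lowest located minimum; energies, geometries and harmonic frequencies alike come from B3LYP-D3(BJ)/def2-SVP, gas phase; 298.15 K, every species an ideal gas at 1 atm. For this step the calculation gives a reaction energy of -17.9 kcal/mol in electronic energy and of -15.1 kcal/mol in free energy: its correction is +2.8 kcal/mol. Zero-point energy and thermal enthalpy give +0.7 kcal/mol of the correction, the entropy term +2.1 kcal/mol. Leaving the class aside and counting all 14,077 computed steps in which one molecule becomes another, none larger than 26 non-hydrogen atoms, the correction has a median of 0.0 kcal/mol, and four in five lie between -1.7 kcal/mol and +2.8 kcal/mol; so a step of no known class is estimated by its electronic reaction energy unchanged, with 2.8 kcal/mol as the margin. In this class by itself 127 steps are counted: a median correction of +3.4 kcal/mol, with four in five from +2.6 kcal/mol to +4.3 kcal/mol; this step lies inside that range. Knowing the class sharpens the estimate: add 3.4 kcal/mol to the electronic reaction energy of a further step to reach the one in free energy, margin 0.9 kcal/mol, that range's farthest reach from its median; such a margin covers the correction alone and says nothing of how accurate either reaction energy is. Here the rule by the count of molecules leaves -17.9 kcal/mol as it stands, and the calculation gives -15.1 kcal/mol: a gap of 2.8 kcal/mol, inside that rule's margin of 2.8 kcal/mol. The class's rule, worked likewise: -17.9 kcal/mol plus 3.4 kcal/mol gives -14.5 kcal/mol, 0.6 kcal/mol from the computed -15.1 kcal/mol, inside the class's margin of 0.9 kcal/mol; the nearer estimate is the class's.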